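`O=[C:1]=[CH:4]Br.COC(OC)[CH:6]=[O:3]>>COC(OC)[C@H:6]1[C@H:4](Br)[C:1](=O)[O:3]1`

`O=[C:1]=[CH:4]Br.C1CC([CH:6]=[O:3])C1>>O=[C:1]1[C@@H:4](Br)[C@H:6](C2CCC2)[O:3]1`

As drawn, from left to right, either reaction is a [2+2] cycloaddition of a ketene with a carbonyl compound to a beta-lactone.

Same in the dimethoxymethyl member and the cyclobutyl member: the ketene is bromoketene. Its central carbon, C1, carries the ketene oxygen, and its end carbon, C4, holds one hydrogen and the bromine. The other partner is an aldehyde in each case, with carbonyl carbon C6 and carbonyl oxygen O3. Two new bonds form: C4-C6 and C1-O3. No bond breaks outright as drawn. C4-C1 drops to a single bond, and C6-O3 drops to a single bond too.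

The one change is the group on C6, directly on an atom that gains a bond. In the dimethoxymethyl member, that group is a carbon with one hydrogen and two methoxy groups, making the aldehyde dimethoxyacetaldehyde. In the cyclobutyl member, it is a saturated ring of four carbons, joined through one ring carbon, making the aldehyde cyclobutanecarbaldehyde.

Each product is a beta-lactone, a four-membered ring of three carbons and one oxygen. Going round it: C1, C4, C6, O3, then back to C1. C1 is now the lactone carbonyl carbon, C4 keeps the bromine, and C6 keeps its hydrogen and the varied group.

A gap is called only where it is larger than 1.0 kcal/mol; every barrier below is computed at B3LYP-D3(BJ)/def2-SVP in the gas phase; a barrier means, for both members, the height above the separated molecules; one set of geometries, from B3LYP-D3(BJ)/def2-SVP, serves both kinds of energy, and the harmonic frequencies come from there too; a free energy here means 298.15 K and an ideal gas at 1 atm for every molecule; from two separated molecules a barrier in free energy also counts the free motion that is lost when the two move as one at the saddle point, which the electronic energy leaves out. The dimethoxymethyl member comes to a barrier of 11.4 kcal/mol in electronic energy, the cyclobutyl member to one of 12.5 kcal/mol: the dimethoxymethyl member has the lower one, by 1.1 kcal/mol. The dimethoxymethyl member's barrier stands at 26.2 kcal/mol and the cyclobutyl member's at 26.3 kcal/mol in free energy; with 0.1 kcal/mol between the two, the barriers are too close to call. Going from electronic energy to free energy, the barrier of the dimethoxymethyl member moves by +14.8 kcal/mol, that of the cyclobutyl member by +13.8 kcal/mol; with its sign, as the cyclobutyl member's barrier less the dimethoxymethyl member's, the gap reads +1.1 kcal/mol and then +0.1 kcal/mol: a move of 1.0 kcal/mol. Across 461 counted pairs of 357 reactions in this class, by size, the median move is 14.1 kcal/mol for a barrier and 0.3 kcal/mol for a gap, and eight gaps of ten move by 0.8 kcal/mol or less; 338 of the pairs have a gap that is called in electronic energy: in free energy the order is kept in 325 of these, turned round in none and too close to call in 13; the count holds this pair too. Turning to a further pair of the class, what the gap is in electronic energy serves as the estimate in free energy, and 0.8 kcal/mol is what eight of ten keep within; against a gap's 0.3 kcal/mol, a barrier's own median move is 14.1 kcal/mol: twice as much or more; what is counted is how the change of the kind of energy carries through a pair, not the error of the harmonic treatment. The gap of this pair moves by 1.0 kcal/mol, which lies beyond the 0.8 kcal/mol of eight in ten; the order of the two is called in electronic energy and too close to call in free energy.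

How often such an estimate holds was counted on some computed cases of the class; for further cases it may hold less often.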